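Question: for the loss of carbon monoxide from `C[N:6](O)[C:1](=[O:3])[CH:8](O)CO`, how high is the barrier, how long are the changing bonds at the transition state, and where on the path does that transition state lie?

On seeing the structures, the forecaster pictured the carbonyl carbon C1 being squeezed out from between C8 and N6. As drawn, C1 carries the oxygen O3 and is joined to the nitrogen N6 and to the carbon C8. N6 bears a methyl group and a hydroxyl group. C8 bears a hydroxyl group and a hydroxymethyl group. In the products `[C-:1]#[O+:3]` and `C[N:6](O)[CH:8](O)CO`, C1 and O3 have left as one molecule. C8-C1 breaks, N6-C1 breaks and C8-N6 forms.

The forecaster reasoned that such a shift in a neutral closed-shell molecule should be very costly. It reasoned that two strong bonds to C1 would have to be given up and that the migrating C8 would pass through a bridging arrangement with poor overlap. The hydroxyl groups on C8 and N6 were expected to help only slightly, and the forecaster thought that no charged centre would open an easier route. The forecaster assumed that the transition state should look like the products. It therefore expected C8-C1 to be strongly stretched there and expected C8-N6 to be already fairly short.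

Now the computed geometry. Three of the labelled atoms, C1, N6 and C8, form a ring at the saddle point, and C1-O3 lies outside that ring. The optimised saddle point has a single imaginary frequency of 429i cm-1. The bond being made appears with a C8-N6 distance of 2.21 Å at the transition state, against a C8-N6 distance of 1.47 Å at the product end of the path. On this length, the blind forecast of 1.95 Å for C8-N6 at the transition state came out 0.26 Å too short. The carbon-carbon bond starts from a C8-C1 distance of 1.53 Å at the reactant end of the path and reaches a C8-C1 distance of 2.30 Å at the transition state. The forecast of 2.05 Å for C8-C1 came out 0.25 Å too short. The third bond of the ring goes from an N6-C1 distance of 1.35 Å at the reactant end of the path to an N6-C1 distance of 1.44 Å at the transition state.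

The motion across the saddle point can be divided among these bonds: of the stretching of the three forming and breaking bonds in the imaginary mode, C8-C1 makes up 61%.

For the energy a convention is needed: unless something else is named, an energy here is an electronic energy at ωB97M-V/def2-TZVP on geometries from B3LYP-D3(BJ)/def2-SVP in the gas phase, and a barrier is counted from the minimum at the reactant end of the path. The products lie at a 14.9 kcal/mol reaction energy in electronic energy between the minima at the two ends of the path at ωB97M-V/def2-TZVP//B3LYP-D3(BJ)/def2-SVP in the gas phase. Two other functionals give a barrier of 81.4 kcal/mol in electronic energy above the minimum at the reactant end of the path at B3LYP-D3(BJ)/def2-SVP in the gas phase and a barrier of 85.0 kcal/mol in electronic energy above the minimum at the reactant end of the path at M06-2X/def2-TZVP//B3LYP-D3(BJ)/def2-SVP in the gas phase. The reference calculation yields a barrier of 83.8 kcal/mol in electronic energy above the minimum at the reactant end of the path at ωB97M-V/def2-TZVP//B3LYP-D3(BJ)/def2-SVP in the gas phase. Concerning the height, the blind forecast of 68.0 kcal/mol for the barrier in electronic energy above the minimum at the reactant end of the path at ωB97M-V/def2-TZVP//B3LYP-D3(BJ)/def2-SVP in the gas phase came out 15.8 kcal/mol too low.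

How far have the bonds come at the top? Here charges are IAO charges and bond orders are Wiberg bond orders in the IAO basis, at B3LYP-D3(BJ)/def2-SVP. Bond by bond, C8-C1 has covered 75% of the way to its product bond order at the transition state, and C8-N6 has covered 32% of the way to its product bond order. For the carbon-nitrogen bond of the amide, N6-C1 has covered 19% of the way to its product bond order. Over the whole set, the three forming and breaking bonds have made 42% of their change in bond order on average. As to the place of the saddle point on the path, the blind forecast that the transition state would be late does not hold: the transition state is central.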